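We write the step on the board: `CC(C)[CH2:9][B:4]1OCCO1.C[C:2](=[O:7])[OH:5]>>CC(C)[CH3:9].C[C:2]([O:7][B:4]1OCCO1)=[O:5]`. Two bonds have to form, B4-O7 and C9-H5, and two have to break, B4-C9 and H5-O5. On the acid side of the drawing, O5-C2 rises to a double bond and C2-O7 drops to a single bond. H5 leaves O5 for C9, and B4 exchanges C9 for O7. As drawn, from left to right, this step is a protonolysis of a carbon-boron bond by a carboxylic acid through a six-membered ring. The five-membered ring on boron, with its two oxygens and two carbons, stands unchanged on both sides of the arrow.

What we want to ask is this: how high is the saddle point, how much energy does the step release, and how far do those two numbers differ from one level to another? We take the saddle point and the minima on both sides as optimised at B3LYP-D3(BJ)/def2-SVP. At that saddle point the reacting atoms B4, O7, C2, O5, H5 and C9 form a ring of six atoms. Every other level we look at is a single point on these geometries. The level is B3LYP-D3(BJ)/def2-SVP in the gas phase and the energies are given in electronic energy, unless something else is named; a barrier is counted from the separated molecules.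

For the saddle point, the calculation arrives at a 21.4 kcal/mol barrier in electronic energy above the separated molecules at B3LYP-D3(BJ)/def2-SVP in the gas phase. For the step as a whole we write down a reaction energy in electronic energy between the separate, relaxed molecules of the two sides at B3LYP-D3(BJ)/def2-SVP in the gas phase that comes to -20.6 kcal/mol.

Now we go through the other levels, one functional after another. What does B3LYP/def2-SVP make of the same saddle point? We find a 28.5 kcal/mol barrier in electronic energy above the separated molecules at B3LYP/def2-SVP//B3LYP-D3(BJ)/def2-SVP in the gas phase. The step as a whole carries a reaction energy in electronic energy between the separate, relaxed molecules of the two sides at B3LYP/def2-SVP//B3LYP-D3(BJ)/def2-SVP in the gas phase that comes to -21.7 kcal/mol. In electronic energy in the gas phase, the change from B3LYP-D3(BJ)/def2-SVP to B3LYP/def2-SVP//B3LYP-D3(BJ)/def2-SVP raises the barrier, counted from the separated molecules, by 7.1 kcal/mol.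

What stands on the board for PBE0-D3(BJ)/def2-SVP? The calculation yields a 17.9 kcal/mol barrier in electronic energy above the separated molecules at PBE0-D3(BJ)/def2-SVP//B3LYP-D3(BJ)/def2-SVP in the gas phase. Beside it we note a reaction energy in electronic energy between the separate, relaxed molecules of the two sides at PBE0-D3(BJ)/def2-SVP//B3LYP-D3(BJ)/def2-SVP in the gas phase that comes to -18.6 kcal/mol. In electronic energy in the gas phase, the change from B3LYP-D3(BJ)/def2-SVP to PBE0-D3(BJ)/def2-SVP//B3LYP-D3(BJ)/def2-SVP lowers the barrier, counted from the separated molecules, by 3.5 kcal/mol.

And for M06-2X/6-31G(d)? Here we write a 22.6 kcal/mol barrier in electronic energy above the separated molecules at M06-2X/6-31G(d)//B3LYP-D3(BJ)/def2-SVP in the gas phase. Next to that goes a reaction energy in electronic energy between the separate, relaxed molecules of the two sides at M06-2X/6-31G(d)//B3LYP-D3(BJ)/def2-SVP in the gas phase that comes to -24.2 kcal/mol. In electronic energy in the gas phase, the change from B3LYP-D3(BJ)/def2-SVP to M06-2X/6-31G(d)//B3LYP-D3(BJ)/def2-SVP raises the barrier, counted from the separated molecules, by 1.2 kcal/mol.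

Last comes one functional with two basis sets, and we take them one after the other. We put down a 29.0 kcal/mol barrier in electronic energy above the separated molecules at ωB97X-D/def2-TZVP//B3LYP-D3(BJ)/def2-SVP in the gas phase. With it goes a reaction energy in electronic energy between the separate, relaxed molecules of the two sides at ωB97X-D/def2-TZVP//B3LYP-D3(BJ)/def2-SVP in the gas phase that comes to -17.7 kcal/mol. In electronic energy in the gas phase, the change from B3LYP-D3(BJ)/def2-SVP to ωB97X-D/def2-TZVP//B3LYP-D3(BJ)/def2-SVP raises the barrier, counted from the separated molecules, by 7.6 kcal/mol. The remaining entry on the board is a 29.8 kcal/mol barrier in electronic energy above the separated molecules at ωB97X-D/6-311+G(d,p)//B3LYP-D3(BJ)/def2-SVP in the gas phase. Its partner is a reaction energy in electronic energy between the separate, relaxed molecules of the two sides at ωB97X-D/6-311+G(d,p)//B3LYP-D3(BJ)/def2-SVP in the gas phase that comes to -15.6 kcal/mol. In electronic energy in the gas phase, the change from B3LYP-D3(BJ)/def2-SVP to ωB97X-D/6-311+G(d,p)//B3LYP-D3(BJ)/def2-SVP raises the barrier, counted from the separated molecules, by 8.4 kcal/mol.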